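Made and broken in `CCC[CH2:3][C:4][O:9]C>>CCC/[CH:3]=[CH:4]\[O:9]C`: H3-C4 is the bond to make, H3-C3 the bond to break. As drawn, from left to right, this step is a 1,2-shift of hydrogen in a singlet carbene.

Notes on the reactant, `CCC[CH2:3][C:4][O:9]C`: one neutral molecule, an open chain, six carbons and one oxygen counting everything. Nothing else comes in: no second molecule, and neither side of the reaction carries a formal charge or a ring. C4 is the carbene carbon. It is drawn with two neighbours, C3 and O9, and carries no hydrogen at all. O9 links C4 to a methyl group, so the substituent on the carbene carbon is a methoxy group. C3 is a methylene carbon: it holds H3, a second hydrogen with no label, the propyl chain and C4. The two carbons that react, C3 and C4, are already bonded to each other in the reactant. The three carbons of the propyl chain carry no labels, and none of their bonds changes in this step. C4-O9 is drawn as a single bond on both sides, and the methyl group on O9 keeps its place.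

The product, `CCC/[CH:3]=[CH:4]\[O:9]C`, is an enol ether and an isomer of the carbene. C3-C4 rises to a double bond, and H3-C4 is the other new bond. C4 now bears the former H3, O9 and C3, and C3 keeps one hydrogen beside the propyl chain. As drawn, the propyl chain and the methoxy group stand cis across C3-C4.

Both barriers are electronic energies in the gas phase, counted from the reactant at its lowest located minimum, on geometries from B3LYP-D3(BJ)/def2-SVP. This step's barrier reads 20.5 kcal/mol at B3LYP-D3(BJ)/def2-SVP and 21.5 kcal/mol at ωB97M-V/def2-TZVP, a move by +1.0 kcal/mol. For that change the class's median is +0.8 kcal/mol over 117 steps computed alike; eight of ten lie between -0.7 kcal/mol and +2.2 kcal/mol; this step lies inside that span. What to allow for on a next step of this class computed alike: 1.5 kcal/mol around the barrier at B3LYP-D3(BJ)/def2-SVP with the class's median added, as in eight of ten or more of these steps. For this step too the sum came within the allowance: 21.3 kcal/mol, 0.2 kcal/mol from its barrier at ωB97M-V/def2-TZVP; with nothing added the two barriers lie 1.0 kcal/mol apart; this step is one of the 117 steps counted.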